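`C[N-:4][N+:1]#[C:9]C(F)(F)F.CS[C:3]#[C:8]C`

Two bonds have to be made: C9-C3 forms, and N4-C8 forms. No bond is broken outright. The first partner, `C[N-:4][N+:1]#[C:9]C(F)(F)F`, is a chain of three reacting atoms: C9 carries the trifluoromethyl group and is drawn with a triple bond to N1, N1 bears the formal positive charge, and N4 bears the formal negative charge and a methyl group. The second partner, `CS[C:3]#[C:8]C`, is an alkyne in which C3 carries the methylsulfanyl group and C8 a methyl group. In the product, `CS[c:3]1[c:9](C(F)(F)F)[n:1][n:4](C)[c:8]1C`, these atoms make up a five-membered ring. C9 is joined to C3 and N4 to C8, so the trifluoromethyl group and the methylsulfanyl group end up on neighbouring ring carbons, and the two methyl groups on the neighbouring pair N4 and C8. The drawn structures also show that the triple bonds are given up, one in each partner. At the transition state the reacting atoms form a ring of five atoms.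

Several questions are open. Does the ring close in a single passage over one barrier, or is there a stop on the way? Where on the path does the transition state lie? How far has each of the two new bonds come there? How high is the barrier?

Two conventions are needed for the answers. For the bonds, by bond order is meant the Wiberg bond order in the IAO basis. For the energies, what follows is electronic energy at B3LYP-D3(BJ)/def2-SVP in the gas phase wherever nothing else is named, with each barrier counted from the complex of the two partners.

On the overall course, the path runs in one stage. As for the position of the summit, the transition state lies at 21% of the stretch of the path in which the bonds change. The quantities to look at there are the two distances across the gap between the partners, from C9 to C3 and from N4 to C8, and the bond order that each contact has acquired: at 21% of the stretch of the path in which the bonds change the electronic energy at B3LYP-D3(BJ)/def2-SVP in the gas phase is 12.0 kcal/mol above the complex of the two partners, with C9-C3 at 2.37 Å (bond order 0.21), N4-C8 at 2.42 Å (0.18). Comparing the two contacts, C9-C3 and N4-C8 are about equally far along at the transition state. As a verdict on the place of the summit, judged by how far the bond changes have come, the transition state is early.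

The climb itself comes out as a 12.0 kcal/mol barrier in electronic energy above the complex of the two partners at B3LYP-D3(BJ)/def2-SVP in the gas phase. A single-point energy on the same geometries yields a 13.4 kcal/mol barrier in electronic energy above the complex of the two partners at ωB97M-V/def2-TZVP//B3LYP-D3(BJ)/def2-SVP in the gas phase.

Beyond the summit, the thing to follow is the point at which each new bond passes the middle of its change. In the calculation, C9-C3 reaches half of its change at 47% of the stretch of the path in which the bonds change, and N4-C8 reaches half of its change at 54% of that stretch.

What remains is the product end of the path. There the two contacts are to be read as ring bonds, and the energy tells what ring closure has released: at 97% of the stretch of the path in which the bonds change the electronic energy at B3LYP-D3(BJ)/def2-SVP in the gas phase is 79.5 kcal/mol below the complex of the two partners, with C9-C3 at 1.48 Å (bond order 1.22), N4-C8 at 1.41 Å (1.17).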